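`CN(C)C(=O)[C@H:7]1[CH2:1][C:9](=O)[O:2]1`

A: C1-C7 and O2-C9 have to break. C1-C9 rises to a double bond, and C7-O2 rises to a double bond.

B: What does the reactant look like around those four atoms?

A: In `CN(C)C(=O)[C@H:7]1[CH2:1][C:9](=O)[O:2]1`, the atoms C7, C1, C9 and O2 make up a four-membered lactone ring. C7 carries the dimethylamide group, and C9 carries the carbonyl oxygen.

B: And once both ring bonds are gone?

A: Two molecules remain. C7 and O2 become the aldehyde group of `CN(C)C(=O)C=O`, while C1 and C9 become the two carbons of ketene, `C=C=O`.

B: Where were the structures of this step located?

A: The saddle point and the minima on both sides were optimised at B3LYP-D3(BJ)/def2-SVP. Every other level here is a single point on those geometries.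

B: Then the questions are plain. How high is the barrier at each level? What does the reaction energy come to? How far apart do the levels put the barrier?

A: Start with the convention. The level is B3LYP-D3(BJ)/def2-SVP in the gas phase and the energies are given in electronic energy, unless something else is named; a barrier is counted from the reactant at its lowest located minimum. The step from the lactone ring to the two products has a 55.5 kcal/mol barrier in electronic energy above the reactant at its lowest located minimum at B3LYP-D3(BJ)/def2-SVP in the gas phase.

B: And the first single point?

A: That one gives a 56.7 kcal/mol barrier in electronic energy above the reactant at its lowest located minimum at B3LYP/6-31G(d)//B3LYP-D3(BJ)/def2-SVP in the gas phase.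

B: The second?

A: There the step has a 59.9 kcal/mol barrier in electronic energy above the reactant at its lowest located minimum at M06-2X/6-311+G(d,p)//B3LYP-D3(BJ)/def2-SVP in the gas phase.

B: Now the reaction energy, taking the levels in the same order.

A: For the opening of the ring, the calculation finds a 33.2 kcal/mol reaction energy in electronic energy between the separate, relaxed molecules of the two sides at B3LYP-D3(BJ)/def2-SVP in the gas phase. The first single point comes to a 30.3 kcal/mol reaction energy in electronic energy between the separate, relaxed molecules of the two sides at B3LYP/6-31G(d)//B3LYP-D3(BJ)/def2-SVP in the gas phase. The second comes to a 33.9 kcal/mol reaction energy in electronic energy between the separate, relaxed molecules of the two sides at M06-2X/6-311+G(d,p)//B3LYP-D3(BJ)/def2-SVP in the gas phase.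

B: Back to the barrier. How far does the first single point stand from the level of the geometry?

A: Set against B3LYP-D3(BJ)/def2-SVP, B3LYP/6-31G(d)//B3LYP-D3(BJ)/def2-SVP raises the barrier, counted from the reactant at its lowest located minimum, by 1.2 kcal/mol, both in electronic energy in the gas phase.

B: And the second single point, measured the same way?

A: Set against B3LYP-D3(BJ)/def2-SVP, M06-2X/6-311+G(d,p)//B3LYP-D3(BJ)/def2-SVP raises the barrier, counted from the reactant at its lowest located minimum, by 4.4 kcal/mol, both in electronic energy in the gas phase.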